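In `[CH:4]#[N+:1][O-:8].CC(C)OC(=O)[CH:2]=[CH2:5]>>CC(C)OC(=O)[C@H:2]1[CH:4]=[N:1][O:8][CH2:5]1`, two bonds have to be made, C4-C2 and O8-C5, and the multiple bonds C4-N1 and C2-C5 each have to give up one of their bonds. As drawn, from left to right, this step is a 1,3-dipolar cycloaddition of a nitrile oxide to an alkene. The nitrile oxide is the parent member, a chain of three heavy atoms in the order C4, N1, O8. C4 carries one hydrogen and is joined to N1 by a triple bond. N1 bears the formal positive charge, and O8, bonded to N1 alone, bears the formal negative charge. The alkene is isopropyl acrylate, with its carbon-carbon double bond between C2 and C5. C5 is a methylene end with two hydrogens and no substituent. C2 carries one hydrogen and the ester group, attached through its carbonyl carbon, and the isopropyl group stands on the ester's single-bonded oxygen. No atom of the ester group carries a label, and none of its bonds is among those that change as drawn. The drawing fixes which ends are paired: C4, the carbon end of the chain, is joined to C2, the carbon bearing the ester group, and O8, the oxygen end, is joined to C5, the methylene end. C4-N1 becomes a double bond, and C2-C5 drops to a single bond. The product is neutral, with no formal charges, and holds a new five-membered ring of C2, C4, N1, O8 and C5. In that ring C4 keeps its hydrogen, C2 bears the ester group and one hydrogen with a single configuration drawn, and C5 is a methylene group bonded to O8. On geometries from B3LYP-D3(BJ)/def2-SVP throughout: electronic energies in the gas phase, with barriers from the separated molecules. -2.4 kcal/mol: by so much this step's barrier moves from M06-2X/def2-TZVP, 15.1 kcal/mol, to ωB97M-V/def2-TZVP, 12.7 kcal/mol. The 1,453 steps of its class computed alike show -3.1 kcal/mol in the median for that change, eight of ten between -3.7 kcal/mol and -2.2 kcal/mol: this step lies inside that span. In eight of ten or more of these steps the class's median, added to the barrier at M06-2X/def2-TZVP, gave the barrier at ωB97M-V/def2-TZVP to within 0.9 kcal/mol: on a next step of the class computed alike allow for that much. This step's own sum, 12.0 kcal/mol, misses its barrier at ωB97M-V/def2-TZVP by 0.7 kcal/mol: within the allowance.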